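Let us put the starting material on the board, `O=[C:2]1[CH2:1][C@H:8](c2ccc(C(F)(F)F)cc2)[O:3]1`, and read what sits where. It is a four-membered ring made of C1, C2, O3 and C8. C2 is the carbonyl carbon, with its exocyclic oxygen, and it is bonded to the ring oxygen O3 on one side and to the methylene carbon C1 on the other. C8 is a stereocentre that bears one hydrogen and the aryl group, and that aryl group has a trifluoromethyl group para to C8. C8 is also the carbon bonded to O3.

Now the products, `O=[C:2]=[O:3]` and `[CH2:1]=[CH:8]c1ccc(C(F)(F)F)cc1`. To get there from the ring, C1-C2 breaks and C8-O3 breaks. What is left of the ring are two pairs of atoms. C1-C8 rises to a double bond and ends as the vinyl group on the arene. O3-C2 rises to a double bond and leaves as carbon dioxide. One molecule turns into two, and the stereocentre at C8 is gone.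

We have one saddle point for this step, and it was optimised, like the minima on both sides of it, at B3LYP-D3(BJ)/def2-SVP. Every other level we look at is a single point on those structures. What we want to ask at the board is this: how far does the barrier differ when the level is changed, and in which direction?

Before any energy, the convention: the level is B3LYP-D3(BJ)/def2-SVP in the gas phase and the energies are given in electronic energy, unless something else is named; a barrier is counted from the reactant at its lowest located minimum.

We take the shifts first, starting with the levels that keep the name of the first one. In the calculation, going from B3LYP-D3(BJ)/def2-SVP to B3LYP/6-31G(d)//B3LYP-D3(BJ)/def2-SVP, in electronic energy in the gas phase, moves the barrier, counted from the reactant at its lowest located minimum, by 0.1 kcal/mol, which counts as about the same. With the basis set of the geometry kept, going from B3LYP-D3(BJ)/def2-SVP to B3LYP/def2-SVP//B3LYP-D3(BJ)/def2-SVP, in electronic energy in the gas phase, moves the barrier, counted from the reactant at its lowest located minimum, by 0.7 kcal/mol, which counts as about the same.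

Next the two levels of the second family. Here going from B3LYP-D3(BJ)/def2-SVP to PBE0-D3(BJ)/def2-SVP//B3LYP-D3(BJ)/def2-SVP, in electronic energy in the gas phase, raises the barrier, counted from the reactant at its lowest located minimum, by 5.8 kcal/mol. For its partner, going from B3LYP-D3(BJ)/def2-SVP to PBE0-D3(BJ)/def2-TZVP//B3LYP-D3(BJ)/def2-SVP, in electronic energy in the gas phase, raises the barrier, counted from the reactant at its lowest located minimum, by 2.7 kcal/mol.

One level remains, and going from B3LYP-D3(BJ)/def2-SVP to ωB97M-V/def2-TZVP//B3LYP-D3(BJ)/def2-SVP, in electronic energy in the gas phase, raises the barrier, counted from the reactant at its lowest located minimum, by 7.0 kcal/mol.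

How high, then, is the saddle point above the lactone at each of these levels? Written out in one line on the board, the barrier in electronic energy above the reactant at its lowest located minimum in the gas phase, always with the saddle point and the minima on both sides as optimised at B3LYP-D3(BJ)/def2-SVP, comes to 33.7 kcal/mol at B3LYP-D3(BJ)/def2-SVP, 33.8 kcal/mol at B3LYP/6-31G(d), 34.4 kcal/mol at B3LYP/def2-SVP, 39.5 kcal/mol at PBE0-D3(BJ)/def2-SVP, 36.5 kcal/mol at PBE0-D3(BJ)/def2-TZVP and 40.7 kcal/mol at ωB97M-V/def2-TZVP.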